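What struck the forecaster first in `Fc1c(F)c(F)c([N:5]=[N+:1]=[N-:4])c(F)c1F.COC(=O)[CH:9]=[CH2:2]>>COC(=O)[C@H:9]1[N:4]=[N:1][N:5](c2c(F)c(F)c(F)c(F)c2F)[CH2:2]1`? To the forecaster the pentafluorophenyl ring on N5 was the thing to weigh, since it should drain density from the azide. The step drawn here, read from left to right, is a 1,3-dipolar cycloaddition of an azide to an alkene. Partner A is `[N-:4]=[N+:1]=[N:5]c1c(F)c(F)c(F)c(F)c1F`, which bears N1, N4 and N5, and partner B is `[CH2:2]=[CH:9]C(=O)OC`, which bears C2 and C9.

The forecaster reasoned that the ring would lower the highest occupied orbital of the azide. It expected the azide to be a poor nucleophile and a better electrophile as a result. The ester group on C9 should leave the alkene electron poor as well. With both molecules electron deficient, neither frontier-orbital pairing should be strongly favoured, and that should keep the barrier up.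

The forecaster mistook C2 for the nucleophilic end of the alkene and N5 for the more electrophilic nitrogen, when in fact the ester makes C2 the electrophilic end and the substituted N5 is the nucleophilic end of the azide. It expected N5-C2 to be the shorter of the two forming bonds at the saddle point, with N4-C9 the longer. The forecaster argued that two new sigma bonds would be gained at the cost of one pi bond and the cumulene character of the azide. It expected a strongly exothermic step on that account, and so an early transition state with both forming bonds still long.

What has to be known first is how the atoms stand at the saddle point. The reacting atoms form a ring of five atoms at the transition state, and the carbonyl group on C9 lies s-cis. How long is each new bond there? The optimised structure has N5-C2 at 2.07 Å at the transition state; the forecast of 2.12 Å for N5-C2 was 0.05 Å too long, which counts as a hit. The other new bond stands at N4-C9 at 2.20 Å; the forecast of 2.32 Å for N4-C9 was 0.12 Å too long, which counts as a hit. N5-C2 at the transition state, 2.07 Å, is shorter than N4-C9, 2.20 Å.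

A distance needs a yardstick. In the finished ring the calculation has N5-C2 at 1.47 Å at the product end of the path and N4-C9 at 1.50 Å.

A distance also says how close two atoms are, and the next thing to ask is how much bond exists there. Charges are IAO charges and bond orders are Wiberg bond orders in the IAO basis, at B3LYP-D3(BJ)/def2-SVP. At the saddle point the new bonds carry a bond order of 0.37 for N5-C2 at the transition state and a bond order of 0.33 for N4-C9. How far is that on the road to the product? N5-C2 has covered 38% of the way to its product bond order at the transition state, and N4-C9 has covered 34% of the way to its product bond order. The two forming bonds have made 36% of their change in bond order on average. As to the place of the saddle point on the path, the blind forecast that the transition state would be early holds: the saddle point is early.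

And the bonds already in place, what do they hold at that moment? The azide chain has a bond order of 1.36 for N5-N1 at the transition state and a bond order of 2.13 for N4-N1, beside a bond order of 1.50 for C2-C9 in the alkene unit. Has charge shifted on the two nitrogen ends of the azide? The calculation assigns a charge of -0.24 e on N5 at the reactant end of the path, beside a charge of -0.16 e on N5 at the transition state. For the opposite end it assigns a charge of -0.14 e on N4 at the reactant end of the path, beside a charge of -0.12 e on N4 at the transition state.

Now the energies, and with them the question of what the climb is made of. Here the level is ωB97M-V/def2-TZVP//B3LYP-D3(BJ)/def2-SVP in the gas phase, energies are told in enthalpy and a barrier is measured from the complex of the two partners, save where something else is named. The path runs in one stage. What does it cost to bring each molecule into the shape it has at the saddle point? Bending partner A takes 20.0 kcal/mol of electronic energy to distort partner A into its transition-state shape at B3LYP-D3(BJ)/def2-SVP in the gas phase. Partner B takes 5.9 kcal/mol of electronic energy to distort partner B into its transition-state shape at B3LYP-D3(BJ)/def2-SVP in the gas phase. Against these stands an electronic interaction energy of -16.8 kcal/mol between the two distorted partners at the transition state at B3LYP-D3(BJ)/def2-SVP in the gas phase.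

Where does the path end? The calculation closes it with a reaction energy that comes to -19.1 kcal/mol in enthalpy between the minima at the two ends of the path at ωB97M-V/def2-TZVP//B3LYP-D3(BJ)/def2-SVP in the gas phase.

How high is the pass itself? One figure to have in hand is a barrier that comes to 9.2 kcal/mol in electronic energy above the separated molecules at B3LYP-D3(BJ)/def2-SVP in the gas phase. The figure that answers the question is a barrier that comes to 20.9 kcal/mol in enthalpy above the complex of the two partners at ωB97M-V/def2-TZVP//B3LYP-D3(BJ)/def2-SVP in the gas phase. The blind forecast of 22.0 kcal/mol for the barrier in enthalpy above the complex of the two partners at ωB97M-V/def2-TZVP//B3LYP-D3(BJ)/def2-SVP in the gas phase was 1.1 kcal/mol too high, which counts as a hit.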